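Let us start with what sits on the reacting atoms in `CS[c:1]1o[cH:9][cH:4][cH:3]1.COC(=O)OC[CH:6]=[O:7]>>COC(=O)OC[C@H:6]1[C@H:9]2O[C@:1](SC)([CH:3]=[CH:4]2)[O:7]1`. On the five-membered ring, C1 carries the methylthio group and the ring oxygen, and C9 carries a hydrogen and that same ring oxygen. On the other partner, C6 is the aldehyde carbon, double-bonded to O7, and its neighbour is a methylene bearing the methyl carbonate group. We mark the changes on the board: C9-C6 forms and C1-O7 forms. C4-C3 rises to a double bond, while C9-C4, C3-C1 and C6-O7 each drop to a single bond. Counting C1, C3, C4, C9, C6 and O7, the reacting atoms form a ring of six at the transition state, which is exo. The step drawn here, read from left to right, is a hetero-Diels-Alder reaction of a diene with a heterodienophile.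

What would one expect from these structures? The forecaster reasoned that the ring would have to give up its aromatic stabilization. It thought that an aldehyde would be a weak partner with its strong carbon-oxygen pi bond. The forecaster reasoned that the methylthio group on C1 would donate electron density and help C9 attack C6. For the two ends of the step, the forecaster reasoned that two pi bonds would be traded for two sigma bonds. It thought that the new center at C1, with its two oxygens and its sulfur, would help the product side. The forecaster expected a smaller gain with a carbonyl partner than with an alkene. It thought that the reaction would still release energy.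

Now we need an energy, so we fix the convention: here the level is ωB97M-V/def2-TZVP//B3LYP-D3(BJ)/def2-SVP in the gas phase, energies are told in electronic energy and a barrier is measured from the separated molecules, save where something else is named. For the saddle point the calculation gives an 18.2 kcal/mol barrier in electronic energy above the separated molecules at ωB97M-V/def2-TZVP//B3LYP-D3(BJ)/def2-SVP in the gas phase. The blind forecast of 25.0 kcal/mol for the barrier in electronic energy above the separated molecules at ωB97M-V/def2-TZVP//B3LYP-D3(BJ)/def2-SVP in the gas phase was 6.8 kcal/mol too high.

From where do we count? The two partners can also meet in a complex, and that gives us a second zero. Counted that way, the calculation arrives at a 23.5 kcal/mol barrier in electronic energy above the complex of the two partners at ωB97M-V/def2-TZVP//B3LYP-D3(BJ)/def2-SVP in the gas phase. Counted from the complex of the two partners the barrier in electronic energy at B3LYP-D3(BJ)/def2-SVP in the gas phase is 8.0 kcal/mol higher than counted from the separated molecules. The depth of the complex is no sharp number here: in a double-zeta basis close partners borrow each other's basis functions, and that lowers both the complex and the transition state by a few kcal/mol against the separated molecules.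

Now we keep the geometries and change the method. With the saddle point and the minima on both sides kept as optimised at B3LYP-D3(BJ)/def2-SVP, the barrier in electronic energy above the separated molecules in the gas phase comes to 15.3 kcal/mol at B3LYP-D3(BJ)/def2-SVP, 19.3 kcal/mol at B3LYP-D3(BJ)/def2-TZVP, 18.6 kcal/mol at ωB97X-D/6-311+G(d,p), 20.9 kcal/mol at ωB97X-D/def2-TZVP and 18.2 kcal/mol at ωB97M-V/def2-TZVP. Each of these can be set against the geometry's own level. From B3LYP-D3(BJ)/def2-SVP to B3LYP-D3(BJ)/def2-TZVP//B3LYP-D3(BJ)/def2-SVP the barrier, counted from the separated molecules, rises by 4.0 kcal/mol; both barriers are in electronic energy in the gas phase. Next on the board, from B3LYP-D3(BJ)/def2-SVP to ωB97X-D/6-311+G(d,p)//B3LYP-D3(BJ)/def2-SVP the barrier, counted from the separated molecules, rises by 3.3 kcal/mol; both barriers are in electronic energy in the gas phase. And in the last comparison, from B3LYP-D3(BJ)/def2-SVP to ωB97X-D/def2-TZVP//B3LYP-D3(BJ)/def2-SVP the barrier, counted from the separated molecules, rises by 5.6 kcal/mol; both barriers are in electronic energy in the gas phase.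

Where does the step lead? The two sides show a -1.5 kcal/mol reaction energy in electronic energy between the separate, relaxed molecules of the two sides at ωB97M-V/def2-TZVP//B3LYP-D3(BJ)/def2-SVP in the gas phase. The blind forecast of -9.0 kcal/mol for the reaction energy in electronic energy between the separate, relaxed molecules of the two sides at ωB97M-V/def2-TZVP//B3LYP-D3(BJ)/def2-SVP in the gas phase was 7.5 kcal/mol too low. The path has a 3.3 kcal/mol reaction energy in electronic energy between the minima at the two ends of the path at ωB97M-V/def2-TZVP//B3LYP-D3(BJ)/def2-SVP in the gas phase. The same path shows a 10.3 kcal/mol reaction energy in electronic energy between the minima at the two ends of the path at B3LYP-D3(BJ)/def2-SVP in the gas phase.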